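`O=[C:3]=[CH:6]F.COC(C[CH:2]=[O:8])OC`

Fluorine and one hydrogen sit on C6, the terminal carbon of `O=[C:3]=[CH:6]F`. C6 is doubly bonded to C3, and C3 carries a doubly bonded oxygen of its own. In `COC(C[CH:2]=[O:8])OC`, C2 is the aldehyde carbon: it bears O8 by a double bond, one hydrogen and a methylene group. That methylene group leads on to a carbon with two methoxy groups and one hydrogen. Two bonds form in this step, C6-C2 and C3-O8. C6-C3 drops to a single bond, and C2-O8 drops to a single bond. The product `COC(C[C@@H]1OC(=O)[C@@H]1F)OC` has a four-membered ring that holds one oxygen atom and a carbonyl group.

From the structures one would expect the lone pairs of O8 to attack C3. The forecaster reasoned that the fluorine on C6 withdrew electron density and made C3 the electrophilic site. It reasoned that C6 was the nucleophilic end and that the carbonyl made C2 electrophilic. The forecaster pictured C3-O8 bonding first, with zwitterionic character building up at that stage. The forecaster concluded that C6-C2 would close later and would still be long at the transition state. The forecaster argued that the zwitterionic distortion had to be paid for, and it judged the oxygen lone pair to be a modest nucleophile. The forecaster thought that a bound complex would add to a barrier counted from it. The forecaster judged that the transition state would be central overall. It expected a single transition state with no intermediate, so the path should run in one stage.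

Now the path itself, from the reactant end to the product end. What follows is electronic energy at B3LYP-D3(BJ)/def2-SVP in the gas phase wherever nothing else is named, with each barrier counted from the complex of the two partners. Charges are IAO charges and bond orders are Wiberg bond orders in the IAO basis. The atoms to watch are the two pairs that end up bonded: at 3% of the stretch of the path in which the bonds change the electronic energy at B3LYP-D3(BJ)/def2-SVP in the gas phase is 8.4 kcal/mol above the complex of the two partners, with C6-C2 at 2.85 Å (bond order 0.02), C3-O8 at 2.11 Å (0.15).

How high is the summit of this climb? The calculation finds a barrier in electronic energy above the complex of the two partners at B3LYP-D3(BJ)/def2-SVP in the gas phase that comes to 18.6 kcal/mol. Beside it stands a barrier in electronic energy above the complex of the two partners at ωB97M-V/def2-TZVP//B3LYP-D3(BJ)/def2-SVP in the gas phase that comes to 21.6 kcal/mol. On the height of the climb, the blind forecast of 20.0 kcal/mol for the barrier in electronic energy above the complex of the two partners at B3LYP-D3(BJ)/def2-SVP in the gas phase came out 1.4 kcal/mol too high, which counts as a hit.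

Where on the path does this summit lie? The transition state lies at 44% of the stretch of the path in which the bonds change. The blind forecast that the transition state would be central holds: judged by how far the bond changes have come, the transition state is central.

Do the two new bonds form together or one after the other? C3-O8 reaches half of its change at 36% of the stretch of the path in which the bonds change, and C6-C2 reaches half of its change at 58% of that stretch. C3-O8 is further along than C6-C2 at the transition state. As to the sequence, the blind forecast that C3-O8 would change before C6-C2 along the path holds: along the path C3-O8 changes before C6-C2.

Past the summit, the same two pairs of atoms come back into view: at 75% of the stretch of the path in which the bonds change the electronic energy at B3LYP-D3(BJ)/def2-SVP in the gas phase is 7.2 kcal/mol above the complex of the two partners, with C6-C2 at 2.05 Å (bond order 0.70), C3-O8 at 1.41 Å (0.90). For the form of the whole path, the blind forecast that the path would run in one stage holds: the path has a single stage.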